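`CC(=O)[C:4]1=[CH:9][CH2:7][O:5][S@:6](=O)[CH2:1]1`

Start with the ring where the bonds change: C1, C4, C9, C7, O5 and S6, six atoms closed into one ring as drawn, with a double bond between C4 and C9 and an extra oxygen on S6. Here is the acetyl member: `CC(=O)[C:4]1=[CH:9][CH2:7][O:5][S@:6](=O)[CH2:1]1>>CC(=O)[C:4]([CH:9]=[CH2:7])=[CH2:1].O=[S:6]=[O:5]`. Here is the hydrogen member: `O=[S@@:6]1[CH2:1][CH:4]=[CH:9][CH2:7][O:5]1>>O=[S:6]=[O:5].[CH2:1]=[CH:4][CH:9]=[CH2:7]`.

Reading the drawings, two ring bonds break, C1-S6 and C7-O5. The four carbons C1, C4, C9 and C7 stay joined as an open chain, and S6 leaves with O5 and its other oxygen as sulfur dioxide. Along the chain, C1-C4 rises to a double bond, C9-C7 rises to a double bond, and C4-C9 drops to a single bond. O5-S6 rises to a double bond.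

The two members differ at one place, the group on C4: an acetyl group in one, hydrogen in the other. Neither breaking bond touches C4, but C4 sits right next to C1, an atom that loses a bond. C7 is one atom further round, beyond C9.

Open questions for later me. What does the group do to the barrier? Does C1-S6, the bond beside it, look any different at the transition state? Does C7-O5? Where does each step end?

Barrier first. Barriers are counted from the reactant at its lowest located minimum; unless something else is named they are given in electronic energy, in the gas phase, at ωB97M-V/def2-TZVP//B3LYP-D3(BJ)/def2-SVP. In the calculation, from the hydrogen member to the acetyl member the barrier in electronic energy above the reactant at its lowest located minimum at ωB97M-V/def2-TZVP//B3LYP-D3(BJ)/def2-SVP in the gas phase goes up by 1.9 kcal/mol, from 26.0 kcal/mol to 27.9 kcal/mol.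

Now the saddle points, bond by bond. The bond orders are of Wiberg's kind, in the IAO basis, at B3LYP-D3(BJ)/def2-SVP. The transition state is central in both members. C1-S6 is the bond to check here, and C7-O5 comes along with it in the distances. The optimised structure has 2.29 Å for C1-S6 and 1.99 Å for C7-O5 at the transition state of the acetyl member, and its counterpart has 2.30 Å for C1-S6 and 1.95 Å for C7-O5 at the transition state of the hydrogen member. Set side by side, the two members are about the same in the C1-S6 distance, the share of its change in bond order that C1-S6 has made and the share of its change in bond order that C7-O5 has made, all at the transition state.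

That leaves the distance of the bond around the ring from the group. Comparing the two structures, C7-O5 at the transition state of the acetyl member, 1.99 Å, is longer than that bond at the transition state of the hydrogen member, 1.95 Å.

Now the far end of the step, with both products fully separated. Computed for the two sides, the reaction energy in electronic energy between the separate, relaxed molecules of the two sides at ωB97M-V/def2-TZVP//B3LYP-D3(BJ)/def2-SVP in the gas phase for the acetyl member, 14.0 kcal/mol, is higher than that for the hydrogen member, 8.8 kcal/mol.

And how does the pair look at the level of the geometries? There, the barrier in electronic energy above the reactant at its lowest located minimum at B3LYP-D3(BJ)/def2-SVP in the gas phase for the acetyl member, 23.8 kcal/mol, is higher than that for the hydrogen member, 21.5 kcal/mol.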